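How far along its path does the saddle point of this step lie, and where does that stand among the steps of its class?

The ring in which the bonds change is the one drawn on the left of the reaction, `COc1ccccc1[C:7]1=[C:4](C)[CH2:5][S@@:8](=O)[O:6][CH2:9]1>>COc1ccccc1[C:7]([C:4](C)=[CH2:5])=[CH2:9].O=[S:8]=[O:6]`, and it runs C7, C4, C5, S8, O6, C9 and back to C7. The reactant `COc1ccccc1[C:7]1=[C:4](C)[CH2:5][S@@:8](=O)[O:6][CH2:9]1` thus holds a ring of six atoms with one carbon-carbon double bond, C4-C7, and with sulfur and oxygen bonded to each other inside the ring. The products are the diene `C=C(C)C(=C)c1ccccc1OC` and sulfur dioxide `O=S=O`. The step drawn here, read from left to right, is a retro-hetero-Diels-Alder loss of sulfur dioxide from a sultine to a diene.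

Two ring bonds break: C5-S8 and C9-O6. S8 parts from the carbon C5, and O6 parts from the carbon C9, so S8 and O6 leave as one fragment. No bond forms between atoms that are unbonded in the reactant. The four remaining ring bonds change their order in the same step: C5-C4 rises to a double bond, C7-C9 rises to a double bond, O6-S8 rises to a double bond, and C4-C7 drops to a single bond.

Now the groups at these atoms. C7 bears a benzene ring, and that ring carries a methoxy group on the carbon next to the one bonded to C7. C4 bears a methyl group. C5 and C9 are methylene carbons with no further substituent, and they become the two methylene ends of the diene, so C7 and C4 are its two inner carbons, each keeping its group. S8 carries one further oxygen, doubly bonded and unlabelled, which stays on S8 and becomes the second oxygen of sulfur dioxide, and S8 is drawn with a defined configuration. O6 is bonded to S8 and C9 alone.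

The calculation follows the path from the saddle point, where the reacting atoms form a ring of six atoms, down to both ends.

Counted from the minimum at the reactant end of the path, the energies are electronic, at B3LYP-D3(BJ)/def2-SVP in the gas phase; how far a bond has come is measured by the share made of its change in Wiberg bond order from end to end of the path. This step's numbers are for its exo transition state, which lies above the endo one. 18.6 kcal/mol up to the saddle point, +6.8 kcal/mol from end to end of the path. At the saddle point C5-S8 measures 2.29 Å (bond order 0.42) and C9-O6 measures 1.97 Å (bond order 0.40). 54%: so far, on the mean, the two breaking bonds have come at the saddle point; over 85 steps of the class, computed alike, the median is 55%, and the middle eight tenths run from 52% to 57%: this step lies inside that span. Cut in two at their median reaction energy, +7.3 kcal/mol, these steps part so: the less uphill half has its saddle points at a median of 54%, the other half at 57%: in this class the bonds have come less far at the saddle points of the less uphill steps; this step is of the less uphill half. Taken class by class, 154 classes computed alike: the classes' saddle points lie at a median of 26% in the third with the most downhill median reaction energies (-108.0 kcal/mol to -35.0 kcal/mol), 39% in the middle third, 51% in the third at the uphill end (-10.0 kcal/mol to +38.3 kcal/mol); this step's class, at +7.3 kcal/mol, belongs to the last third; for related steps textbooks know this direction, the more downhill the earlier the saddle point, as the Hammond postulate. On a next step of this step's class allow for 3 points to either side of the class's median: eight of ten or more of its steps lie within that; less far the less uphill that next step is.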